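Before any number is trusted, what do the structures themselves say? In `C[Si](C)(C)C/[CH:5]=[CH:8]\[CH2:7][O:2][CH:3]=[CH2:6]` the oxygen O2 links a vinyl group, C3 and C6, to an allyl unit made of C7, C8 and C5. The carbon C5 carries a methylene group that bears the trimethylsilyl group, and the C8-C5 double bond is drawn cis. In `C[Si](C)(C)C[C@@H:5]([CH2:6][CH:3]=[O:2])[CH:8]=[CH2:7]` the same C5 is a stereocentre joined to C6, and O2 belongs to an aldehyde.

Which bonds have to change? C6-C5 forms and O2-C7 breaks. C3-O2 rises to a double bond, and so does C7-C8. C6-C3 drops to a single bond, and so does C8-C5. At the saddle point the reacting atoms form a ring of six atoms, in a chair shape. That saddle point and the minima on both sides were optimised at B3LYP-D3(BJ)/def2-SVP in the gas phase; each other level enters as a single point on these structures.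

What has to be fixed before an energy means anything? The convention: what follows is electronic energy at B3LYP-D3(BJ)/def2-SVP in the gas phase wherever nothing else is named, with each barrier counted from the reactant at its lowest located minimum.

A barrier always belongs to some level. How far does this number differ when the level is exchanged? What does leaving out the dispersion term do? Set against B3LYP-D3(BJ)/def2-SVP, B3LYP/def2-SVP//B3LYP-D3(BJ)/def2-SVP raises the barrier, counted from the reactant at its lowest located minimum, by 3.2 kcal/mol, both in electronic energy in the gas phase. What does a change of both functional and basis set do? Set against B3LYP-D3(BJ)/def2-SVP, M06-2X/6-31G(d)//B3LYP-D3(BJ)/def2-SVP raises the barrier, counted from the reactant at its lowest located minimum, by 5.9 kcal/mol, both in electronic energy in the gas phase. And the remaining level? Set against B3LYP-D3(BJ)/def2-SVP, ωB97X-D/def2-SVP//B3LYP-D3(BJ)/def2-SVP raises the barrier, counted from the reactant at its lowest located minimum, by 7.0 kcal/mol, both in electronic energy in the gas phase.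

How high, then, is the climb in each case? For the geometry's own level the calculation finds a barrier of 29.4 kcal/mol in electronic energy above the reactant at its lowest located minimum at B3LYP-D3(BJ)/def2-SVP in the gas phase. The single points come in the same order, beginning with a barrier of 32.6 kcal/mol in electronic energy above the reactant at its lowest located minimum at B3LYP/def2-SVP//B3LYP-D3(BJ)/def2-SVP in the gas phase. Next comes a barrier of 35.4 kcal/mol in electronic energy above the reactant at its lowest located minimum at M06-2X/6-31G(d)//B3LYP-D3(BJ)/def2-SVP in the gas phase. The list of barriers ends with a barrier of 36.4 kcal/mol in electronic energy above the reactant at its lowest located minimum at ωB97X-D/def2-SVP//B3LYP-D3(BJ)/def2-SVP in the gas phase.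

What separates the two sides of the step? The optimised minima yield a -11.8 kcal/mol reaction energy in electronic energy between the separate, relaxed molecules of the two sides at B3LYP-D3(BJ)/def2-SVP in the gas phase. Then comes a -10.5 kcal/mol reaction energy in electronic energy between the separate, relaxed molecules of the two sides at B3LYP/def2-SVP//B3LYP-D3(BJ)/def2-SVP in the gas phase. The third value is a -12.1 kcal/mol reaction energy in electronic energy between the separate, relaxed molecules of the two sides at M06-2X/6-31G(d)//B3LYP-D3(BJ)/def2-SVP in the gas phase. The fourth is a -13.8 kcal/mol reaction energy in electronic energy between the separate, relaxed molecules of the two sides at ωB97X-D/def2-SVP//B3LYP-D3(BJ)/def2-SVP in the gas phase.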